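`C[C:2](=[CH2:8])/[CH:4]=[CH:3]/C.O=[N+]([O-])[CH:9]=[CH2:5]`

Let us start with the bonds. C8-C5 forms and C3-C9 forms, and these are the two new links between `C[C:2](=[CH2:8])/[CH:4]=[CH:3]/C` and `O=[N+]([O-])[CH:9]=[CH2:5]`. Within the first molecule, C8-C2 drops to a single bond, C4-C3 drops to a single bond, and C2-C4 rises to a double bond. In the nitroalkene, C5-C9 drops to a single bond. The product we draw is `C[C:2]1=[CH:4][C@H:3](C)[C@H:9]([N+](=O)[O-])[CH2:5][CH2:8]1`, with the methyl-bearing C3 next to the nitro-bearing C9. At the saddle point the reacting atoms form a ring of six, and the calculation located it in the endo arrangement.

Now we want a height for this saddle point, and here we have to be careful about what we are asking. How high is it, and counted from where? What does the answer become when the same geometries are handed to other levels of theory? What does a continuum around the molecules do to it?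

We fix a convention on the board: energies are given in electronic energy at ωB97M-V/def2-TZVP//B3LYP-D3(BJ)/def2-SVP in the gas phase, unless something else is named, and a barrier is counted from the separated molecules. With that in place, the calculation finds a 12.7 kcal/mol barrier in electronic energy above the separated molecules at ωB97M-V/def2-TZVP//B3LYP-D3(BJ)/def2-SVP in the gas phase.

From where else can we count? For the same saddle point we also write down a 15.4 kcal/mol barrier in electronic energy above the complex of the two partners at ωB97M-V/def2-TZVP//B3LYP-D3(BJ)/def2-SVP in the gas phase. How far apart do the two zeros lie at the level of the geometry itself? There, counted from the complex of the two partners the barrier in electronic energy at B3LYP-D3(BJ)/def2-SVP in the gas phase is 5.2 kcal/mol higher than counted from the separated molecules. One caution: in a basis of this size each partner borrows the other's basis functions once the two are close, which lowers the complex and the transition state by a few kcal/mol against the separated molecules (basis-set superposition).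

Next we keep the geometries and change only the level. In one row, on the geometries optimised at B3LYP-D3(BJ)/def2-SVP, the saddle point's and those of the minima on both sides, the barrier in electronic energy above the separated molecules in the gas phase comes to 4.0 kcal/mol at B3LYP-D3(BJ)/def2-SVP, 6.3 kcal/mol at PBE0-D3(BJ)/def2-TZVP, 8.3 kcal/mol at ωB97X-D/def2-SVP, 12.7 kcal/mol at ωB97X-D/def2-TZVP and 12.7 kcal/mol at ωB97M-V/def2-TZVP. We can also write these as shifts. Set against B3LYP-D3(BJ)/def2-SVP, PBE0-D3(BJ)/def2-TZVP//B3LYP-D3(BJ)/def2-SVP raises the barrier, counted from the separated molecules, by 2.3 kcal/mol, both in electronic energy in the gas phase. Set against B3LYP-D3(BJ)/def2-SVP, ωB97X-D/def2-SVP//B3LYP-D3(BJ)/def2-SVP raises the barrier, counted from the separated molecules, by 4.3 kcal/mol, both in electronic energy in the gas phase. Set against B3LYP-D3(BJ)/def2-SVP, ωB97X-D/def2-TZVP//B3LYP-D3(BJ)/def2-SVP raises the barrier, counted from the separated molecules, by 8.8 kcal/mol, both in electronic energy in the gas phase.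

What remains is the medium. For the first continuum, going from the gas phase to a conductor-like polarizable continuum model of toluene at B3LYP-D3(BJ)/def2-SVP, in electronic energy, moves the barrier, counted from the separated molecules, by 0.4 kcal/mol, which counts as about the same. For the other one, going from the gas phase to a conductor-like polarizable continuum model of acetonitrile at B3LYP-D3(BJ)/def2-SVP, in electronic energy, lowers the barrier, counted from the separated molecules, by 1.1 kcal/mol.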